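Two molecules differ here in one group, and that group stands beside the reacting atoms. The trifluoromethyl member is `C[N+:7]([B-:1](F)(F)[CH2:9][C:8](C(F)(F)F)=[CH2:6])=[CH2:3]`, and the 3-cyanophenyl member is `C[N+:7]([B-:1](F)(F)[CH2:9][C:8](c1cccc(C#N)c1)=[CH2:6])=[CH2:3]`. In each, the boron atom B1 carries two fluorines and a negative formal charge, and it is bonded to N7 and to the methylene carbon C9. N7 carries a methyl group and a positive formal charge, and it is double-bonded to the methylene carbon C3. C9 is bonded to C8, and C8 is double-bonded to the methylene carbon C6. The step as drawn for the trifluoromethyl member is `C[N+:7]([B-:1](F)(F)[CH2:9][C:8](C(F)(F)F)=[CH2:6])=[CH2:3]>>C[N:7]([B:1](F)F)[CH2:3][CH2:6][C:8](C(F)(F)F)=[CH2:9]`, and the 3-cyanophenyl member is drawn with the same labels. C6-C3 forms and C9-B1 breaks. C8-C9 rises to a double bond, C6-C8 drops to a single bond, and N7-C3 drops to a single bond. The varied group stands on C8, an atom bonded to C6, where a bond forms, and to C9, where a bond breaks.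

What does exchanging this one group do to the barrier? How far has each of the two bonds come at each transition state, how evenly do they change, and where does the step end? Unless something else is named, an energy here is an electronic energy at ωB97M-V/def2-TZVP on geometries from B3LYP-D3(BJ)/def2-SVP in the gas phase and a barrier is counted from the reactant at its lowest located minimum. In the calculation, from the 3-cyanophenyl member to the trifluoromethyl member the barrier in electronic energy above the reactant at its lowest located minimum at ωB97M-V/def2-TZVP//B3LYP-D3(BJ)/def2-SVP in the gas phase goes up by 4.7 kcal/mol, from 8.9 kcal/mol to 13.6 kcal/mol.

Now the two transition states, taken bond by bond. Bond orders are Wiberg bond orders in the IAO basis, at B3LYP-D3(BJ)/def2-SVP. As for the position on the path, the transition state is early in both members. Begin with the new bond C6-C3: the two members are about the same in the mean share of their change in bond order that the two forming and breaking bonds have made and the share of its change in bond order that C6-C3 has made, all at the transition state. How far has the breaking bond C9-B1 come? The share of its change in bond order that C9-B1 has made at the transition state of the trifluoromethyl member, 33%, is larger than that at the transition state of the 3-cyanophenyl member, 24%. Within the 3-cyanophenyl member, the two bonds can be set side by side: at the transition state of the 3-cyanophenyl member, C9-B1 is less advanced than C6-C3. How evenly do the bonds of each member change? The synchronicity at the transition state of the trifluoromethyl member, 0.89, is larger than that at the transition state of the 3-cyanophenyl member, 0.72.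

The products are `[CH2:9]=[C:8]([CH2:6][CH2:3][N:7](C)[B:1](F)F)C(F)(F)F` and `[CH2:9]=[C:8]([CH2:6][CH2:3][N:7](C)[B:1](F)F)c1cccc(C#N)c1`, in which the formal charges are gone and C8 carries the varied group and the methylene end C9. For the end of the step, the reaction energy in electronic energy between the reactant and the product, each at its lowest located minimum at ωB97M-V/def2-TZVP//B3LYP-D3(BJ)/def2-SVP in the gas phase for the trifluoromethyl member, -22.1 kcal/mol, is higher than that for the 3-cyanophenyl member, -23.8 kcal/mol. A second pair of barriers closes the comparison: the barrier in electronic energy above the reactant at its lowest located minimum at B3LYP-D3(BJ)/def2-SVP in the gas phase for the trifluoromethyl member, 9.4 kcal/mol, is higher than that for the 3-cyanophenyl member, 4.7 kcal/mol.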